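`C[Si](C)(C)[N:1]=[N+:6]=[N-:5].CO[C:4]#[CH:7]`

The bonds change within a ring of five atoms at the saddle point: N1, N6 and N5 of the azide and C4 and C7 of the alkyne. The azide `C[Si](C)(C)[N:1]=[N+:6]=[N-:5]` carries its trimethylsilyl group on N1, and N5 is the free terminal nitrogen with the formal negative charge. The alkyne `[CH:7]#[C:4]OC` bears its methoxy group on C4, while C7 holds the only hydrogen of the triple bond. Two bonds form: N1-C4 closes between the silylated nitrogen and the methoxy-bearing carbon, and N5-C7 closes between the terminal nitrogen and the carbon with the hydrogen. The product `COc1cnnn1[Si](C)(C)C` is a five-membered heterocycle in which the silyl and methoxy groups stand on neighbouring ring atoms. With labels, the whole step is written `C[Si](C)(C)[N:1]=[N+:6]=[N-:5].CO[C:4]#[CH:7]>>CO[c:4]1[n:1]([Si](C)(C)C)[n:6][n:5][cH:7]1`.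

The saddle point and the minima on both sides were optimised at B3LYP-D3(BJ)/def2-SVP in the gas phase, and each further level is a single point on those geometries. How high is the barrier at the geometry's own level? What do the two other levels give for the same saddle point, and how large is each shift against the geometry's own level? As a convention for the energies, what follows is electronic energy at B3LYP-D3(BJ)/def2-SVP in the gas phase wherever nothing else is named, with each barrier counted from the separated molecules.

For the approach of the two molecules the calculation finds a barrier in electronic energy above the separated molecules at B3LYP-D3(BJ)/def2-SVP in the gas phase that comes to 15.0 kcal/mol. The next level in the series yields a barrier in electronic energy above the separated molecules at PBE0-D3(BJ)/def2-TZVP//B3LYP-D3(BJ)/def2-SVP in the gas phase that comes to 18.6 kcal/mol. The third level assigns to this step a barrier in electronic energy above the separated molecules at ωB97X-D/def2-TZVP//B3LYP-D3(BJ)/def2-SVP in the gas phase that comes to 23.4 kcal/mol.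

The reaction energies are taken in the same order of levels. Ring closure comes with a -74.4 kcal/mol reaction energy in electronic energy between the separate, relaxed molecules of the two sides at B3LYP-D3(BJ)/def2-SVP in the gas phase. The second level has a -76.2 kcal/mol reaction energy in electronic energy between the separate, relaxed molecules of the two sides at PBE0-D3(BJ)/def2-TZVP//B3LYP-D3(BJ)/def2-SVP in the gas phase. The computed value at the third is a -72.6 kcal/mol reaction energy in electronic energy between the separate, relaxed molecules of the two sides at ωB97X-D/def2-TZVP//B3LYP-D3(BJ)/def2-SVP in the gas phase.

The shifts of the barrier come next, each set against the geometry's own level. In electronic energy in the gas phase, the change from B3LYP-D3(BJ)/def2-SVP to PBE0-D3(BJ)/def2-TZVP//B3LYP-D3(BJ)/def2-SVP raises the barrier, counted from the separated molecules, by 3.6 kcal/mol. In electronic energy in the gas phase, the change from B3LYP-D3(BJ)/def2-SVP to ωB97X-D/def2-TZVP//B3LYP-D3(BJ)/def2-SVP raises the barrier, counted from the separated molecules, by 8.4 kcal/mol.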